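Which bonds have to be made and broken in `CC(C)(C)[N:3]=[N+:6]=[N-:5].COC[CH:8]=[CH2:9]>>COC[C@H:8]1[N:5]=[N:6][N:3](C(C)(C)C)[CH2:9]1`?

The step drawn here, read from left to right, is a 1,3-dipolar cycloaddition of an azide to an alkene.

Two bonds form: N3-C9 and N5-C8. Each joins one end of the azide chain to one carbon of the alkene. The drawing shows no bond that breaks outright. N3-N6 drops to a single bond, and C9-C8 drops to a single bond.

Now the molecules, beginning with the left side. The azide `CC(C)(C)[N:3]=[N+:6]=[N-:5]` is tert-butyl azide, a chain of three nitrogens: N3 carries the tert-butyl group, N6 carries a formal positive charge and N5 a formal negative charge. The alkene `[CH2:9]=[CH:8]COC` is allyl methyl ether: C9 is the methylene end of the double bond, and C8 carries one hydrogen and the methoxymethyl group.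

The right side holds a single molecule, the triazoline `COC[C@@H:8]1[CH2:9][N:3](C(C)(C)C)[N:6]=[N:5]1`, a ring of five atoms with three nitrogens in a row and two carbons. The formal charges of the azide are gone here, and the one double bond of the ring lies between N5 and N6. C8 is a stereocentre, bonded to N5, C9, the methoxymethyl group and one hydrogen, and it is drawn with one configuration.

By reaction energy is meant the difference between the separate, relaxed molecules of the two sides; the comparison is of electronic energies in the gas phase; one set of geometries, optimised at B3LYP-D3(BJ)/def2-SVP, serves both levels.

At M06-2X/def2-TZVP this step's reaction energy is -27.0 kcal/mol; at ωB97M-V/def2-TZVP it is -30.0 kcal/mol: a shift of -3.0 kcal/mol.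

Among the 636 steps counted for this class, the same change of level shifts the reaction energy by -3.4 kcal/mol in the median, by -4.0 kcal/mol to -2.8 kcal/mol in eight of ten; this step, one of those counted, lies inside that span.

As to a further step of the class, the class's rule gives its reaction energy at ωB97M-V/def2-TZVP as the one at M06-2X/def2-TZVP less 3.4 kcal/mol, usually to within 0.6 kcal/mol, as far as that span reaches from the median; such a margin covers the move from one level to the other and says nothing of the error left at the second.

Worked on this step, -27.0 kcal/mol less 3.4 kcal/mol makes -30.4 kcal/mol; at ωB97M-V/def2-TZVP the calculation gives -30.0 kcal/mol, 0.4 kcal/mol away, inside the margin.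

How often such an estimate holds was counted on some computed cases of the class; for further cases it may hold less often.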